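A: Begin with what the forecaster had on the desk. It saw the reactant `C[C@H:7]([CH:3]=[CH2:1])[O:8][C:5](C)=[CH2:2]`, the product `C/[CH:7]=[CH:3]/[CH2:1][CH2:2][C:5](C)=[O:8]`, the bonds that change, and the questions asked. It saw no energy, no length and no bond order from any calculation.

B: And what can anybody read off those two drawings?

A: C7 carries a methyl group, the oxygen O8 and the vinyl unit made of C3 and C1. O8 is tied on its other side to C5, which bears a methyl group of its own and the methylene end C2. In the product C2-C1 is a new bond, and O8-C7 is lost. C5-O8 rises to a double bond and so does C7-C3. C2-C5 drops to a single bond and C3-C1 does too. At the transition state the reacting atoms form a ring of six atoms, a chair.

B: How did the forecaster get from there to a barrier?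

A: The forecaster reasoned that the methyl group on C7 would steady the partial positive character growing on that carbon as the bond to oxygen loosens. It thought the methyl group on C5 would help as well, by steadying the enol ether part as it turns toward a carbonyl group. The forecaster concluded that the barrier should lie below that of the parent system with neither methyl group.

B: And the geometry?

A: The forecaster pictured a saddle point in which the new carbon-carbon bond would still be long. It expected the carbon-oxygen bond to be clearly stretched, and it thought the methyl group on C7 would push that stretch toward the long end of its range. Bond making and bond breaking were expected to stand at much the same point, so the forecaster judged that the transition state would be central.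

B: Then the optimised saddle point. What kind of stationary point is it?

A: It has a single imaginary frequency of 421i cm-1, and the path runs in one stage.

B: Take the new bond.

A: The optimised structure has C2-C1 at 2.37 Å at the transition state, against C2-C1 at 1.54 Å at the product end of the path. On that distance, the blind forecast of 2.27 Å for C2-C1 at the transition state is 0.10 Å shorter than the calculated value and counts as a hit.

B: And the bond to oxygen?

A: It starts with O8-C7 at 1.43 Å at the reactant end of the path, and the saddle point shows O8-C7 at 1.92 Å at the transition state. The forecast of 1.95 Å for O8-C7 is 0.03 Å longer than the calculated value and counts as a hit.

B: Lengths of two different kinds of bond are awkward to set side by side. What about bond orders?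

A: A word on terms: by bond order is meant the Wiberg bond order in the IAO basis, by charge the IAO charge, at B3LYP-D3(BJ)/def2-SVP. Counted that way, C2-C1 has covered 30% of the way to its product bond order at the transition state, and O8-C7 has covered 54% of the way to its product bond order. On this measure bond breaking runs ahead of bond making, whereas the forecaster had expected them to stand at much the same point.

B: And the two as a pair?

A: In the calculation on average the two forming and breaking bonds stand at 42% of their change in bond order. As to where the saddle point lies along the path, the blind forecast that the transition state would be central holds: the saddle point is central.

B: What of the four bonds that only change their order?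

A: The carbonyl side shows a bond order of 1.35 for C5-O8 at the transition state and a bond order of 1.50 for C2-C5. The allyl side shows a bond order of 1.33 for C7-C3 and a bond order of 1.58 for C3-C1.

B: Now the energies. Under which convention?

A: For everything that comes now, the level is ωB97M-V/def2-TZVP//B3LYP-D3(BJ)/def2-SVP in the gas phase and the energies are given in electronic energy, unless something else is named; a barrier is counted from the reactant at its lowest located minimum. The step as a whole has a reaction energy in electronic energy between the separate, relaxed molecules of the two sides at ωB97M-V/def2-TZVP//B3LYP-D3(BJ)/def2-SVP in the gas phase that comes to -19.7 kcal/mol.

B: Does a surrounding medium touch the barrier?

A: For the polar medium, going from the gas phase to the SMD (solvation model based on density) continuum model of acetonitrile at B3LYP-D3(BJ)/def2-SVP, in electronic energy, lowers the barrier, counted from the reactant at its lowest located minimum, by 1.2 kcal/mol. For the other one, going from the gas phase to the SMD (solvation model based on density) continuum model of toluene at B3LYP-D3(BJ)/def2-SVP, in electronic energy, moves the barrier, counted from the reactant at its lowest located minimum, by 0.9 kcal/mol, which counts as about the same.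

B: How high is the climb itself?

A: The geometry level itself yields a barrier in electronic energy above the reactant at its lowest located minimum at B3LYP-D3(BJ)/def2-SVP in the gas phase that comes to 24.8 kcal/mol. The reference functional finds a barrier in electronic energy above the reactant at its lowest located minimum at ωB97M-V/def2-TZVP//B3LYP-D3(BJ)/def2-SVP in the gas phase that comes to 30.2 kcal/mol. Set against that number, the blind forecast of 27.0 kcal/mol for the barrier in electronic energy above the reactant at its lowest located minimum at ωB97M-V/def2-TZVP//B3LYP-D3(BJ)/def2-SVP in the gas phase lies 3.2 kcal/mol under the calculated value.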